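Look at the groups on the reacting atoms in `O[CH:5]=[O:9].C[C:4](C)=[CH:7]N>>C[C:4]1(C)[O:9][CH:5](O)[CH:7]1N`. A carbon-carbon bond forms, a carbon-oxygen bond forms, a carbon-carbon double bond becomes a single bond and a carbon-oxygen double bond becomes a single bond: this pattern the step shares with the other members of its class, steps that start from two molecules, all from a public data set, all recomputed alike. Of a structure only the changing bonds, and which of them have an atom in common, decide on membership; 10 non-hydrogen atoms is the largest member's size. Start with formic acid. Its carbon, C5, carries a hydrogen and a hydroxyl group, and a double bond joins it to O9. And the partner? It is an enamine with a double bond between C4 and C7. C4 carries two methyl groups; C7 carries a hydrogen and an amino group. Which end of one molecule meets which end of the other? Read the labels: the amino-bearing carbon C7 meets the acid carbon C5, and the dimethyl carbon C4 meets the oxygen O9. C7-C5 forms, and C4-O9 forms. C4-C7 drops to a single bond, and C5-O9 drops to a single bond. Does any atom leave either molecule? No: the product holds every atom of both partners. What shape do the reacting atoms take at the saddle point? C4, C7, C5 and O9 form a ring of four atoms there. What is new in the product? A ring of three carbons and one oxygen. O9 now links C4 to C5, C5 bears the hydroxyl group beside its hydrogen, and C7, bonded to C4 and C5, bears the amino group. On geometries from B3LYP-D3(BJ)/def2-SVP throughout: electronic energies in the gas phase, with barriers from the separated molecules. From B3LYP/def2-SVP to B3LYP-D3(BJ)/def2-SVP this step's barrier goes from 58.9 kcal/mol to 53.3 kcal/mol: by -5.6 kcal/mol. In its class, 193 steps computed alike, the same change comes to -5.7 kcal/mol in the median and to between -7.1 kcal/mol and -4.8 kcal/mol in eight of ten: this step lies inside that span. For a next step computed alike expect the barrier at B3LYP-D3(BJ)/def2-SVP within 1.4 kcal/mol of its barrier at B3LYP/def2-SVP plus the class's median: eight of ten or more of the counted steps lay inside. With nothing added this step's barriers at B3LYP/def2-SVP and at B3LYP-D3(BJ)/def2-SVP lie 5.6 kcal/mol apart; with the median added the sum reads 53.2 kcal/mol and misses by 0.1 kcal/mol: within the allowance. This step is itself among the 193 steps counted.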